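Bonds to make and break in `O=[c:1]1[o:5][n:6][c:7]([CH2:4]c2ccccc2F)[o:9]1>>O=[C:1]=[O:5].Fc1ccccc1[CH2:4][N:6]=[C:7]=[O:9]`: C4-N6 forms, and C4-C7, N6-O5 and C1-O9 break. Note to self on the reactant: it is one five-membered ring, running C1, O5, N6, C7, O9 and back to C1, with two oxygens, one nitrogen and two carbons in it. C1 is a carbonyl carbon. Its exocyclic oxygen carries no label, and C1 is bonded to both ring oxygens, O5 and O9. N6 has no substituent: it is bonded to O5 and double-bonded to C7. C7 is bonded to O9 and carries the one group outside the ring, the methylene carbon C4. C4 has two hydrogens and is bonded to a benzene ring, where the fluorine stands on the ring carbon next to the one that bears C4. One molecule becomes two, and the five-membered ring is gone. One product is carbon dioxide, made of C1, O5 and the carbonyl oxygen, in which O5-C1 rises to a double bond. The other is an isocyanate: N6 now bears C4 and is double-bonded to C7, and C7-O9 rises to a double bond.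

A card (a summary in numbers, counted over reactions of one class) of this reaction's class rests on 49 reactions that we have computed ourselves; each is, as drawn, a loss of carbon dioxide from a dioxazolone to an isocyanate (the Lossen type); without exception they start from a 1,4,2-dioxazol-5-one whose position 3 is bound to a CH2 group. Measured from the minimum at the reactant end of the path, every barrier here is an electronic energy at ωB97M-V/def2-TZVP//B3LYP-D3(BJ)/def2-SVP in the gas phase. From 41.4 kcal/mol to 42.7 kcal/mol run the middle eight tenths of the card's barriers; the median of all is 41.9 kcal/mol. The card's test on itself: each member is left out in turn and given the median of the others; the mean absolute error is 0.4 kcal/mol, and 100% of the estimates lie within two kcal/mol. Without this reaction in the count the card's median, its estimate, is 41.9 kcal/mol. 42.3 kcal/mol is the barrier from this reaction's own calculation. This reaction's barrier falls inside the span of eight of ten of the card's barriers. Estimate and calculation lie 0.4 kcal/mol apart, the estimate too low; on the mean the card errs by 0.4 kcal/mol, so this miss is about as large. At the saddle point, for C4-N6 the card's middle eight tenths run from 2.20 Å to 2.24 Å, the card's estimate is 2.21 Å, the calculated length 2.23 Å; for C4-C7 the card's middle eight tenths run from 1.56 Å to 1.58 Å, the card's estimate is 1.57 Å, the calculated length 1.58 Å; for N6-O5 the card's middle eight tenths run from 1.91 Å to 1.94 Å, the card's estimate is 1.93 Å, the calculated length 1.93 Å; for C1-O9 the card's middle eight tenths run from 2.15 Å to 2.24 Å, the card's estimate is 2.19 Å, the calculated length 2.18 Å.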